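`CO/[CH:1]=[CH:8]\[CH:5]=[CH2:2].O=C/[CH:4]=[CH:9]/Cl>>CO[C@@H:1]1[CH:8]=[CH:5][CH2:2][C@H:9](Cl)[C@H:4]1C=O`

`Cl/[CH:1]=[CH:8]\[CH:5]=[CH2:2].O=C/[CH:4]=[CH:9]/Cl>>O=C[C@H:4]1[C@H:1](Cl)[CH:8]=[CH:5][CH2:2][C@@H:9]1Cl`

Each of the two reactions drawn here, read from left to right, is a Diels-Alder reaction.

The single change between the two structures stands on C1 of the diene: the methoxy member carries a methoxy group on that carbon, the chloro member a chlorine atom. Each diene is an open chain of four carbons in the sequence C1, C8, C5, C2, with double bonds C8-C1 and C2-C5. C2 is a bare methylene end, and the varied group lies cis to C5 across the C8-C1 double bond. The dienophile is the same molecule in both members, an alkene with C4 and C9 joined by a double bond. C4 bears a formyl group and C9 a chlorine atom, and these two groups stand trans. Two bonds form in both members: C2-C9 and C1-C4. No bond breaks. C8-C1 drops to a single bond, C2-C5 drops to a single bond, C9-C4 drops to a single bond, and C5-C8 rises to a double bond. The varied group thus sits directly on C1, an atom that gains a new bond. The product of each member is a cyclohexene, a six-membered ring of C1, C8, C5, C2, C9 and C4 with its double bond at C5-C8. In that ring C1 bears the varied group, C4 the formyl group and C9 chlorine, while C2 is a methylene carbon.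

The barriers are told in electronic energy, all of them at B3LYP-D3(BJ)/def2-SVP; two barriers that lie 1.0 kcal/mol or less apart count as too close to call; the zero of both barriers is the separated molecules; the geometries come from the gas phase for both media.

The barriers in the gas phase are 10.2 kcal/mol for the methoxy member and 16.5 kcal/mol for the chloro member: the methoxy member has the lower one, by 6.3 kcal/mol.

In a conductor-like polarizable continuum model of toluene one finds a barrier of 10.6 kcal/mol for the methoxy member and of 17.0 kcal/mol for the chloro member, a gap of 6.4 kcal/mol with the methoxy member as the lower.

Set against the gas phase, the conductor-like model of toluene moves the methoxy member's barrier by +0.4 kcal/mol and the chloro member's by +0.5 kcal/mol: the gap (the chloro member's barrier less the methoxy member's) goes from +6.3 kcal/mol to +6.4 kcal/mol and so moves by 0.1 kcal/mol.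

Across 3,493 counted pairs of 3,736 reactions in this class, the same change of medium moves a barrier by 0.4 kcal/mol in the median and a pair's gap by 0.2 kcal/mol, sizes without sign; eight of ten gaps move by 0.5 kcal/mol or less; among the 2,041 pairs with a called gap in the gas phase the order is the same in the conductor-like model of toluene for 1,891, the other way round for none and too close to call for 150; this pair is among those counted.

Turning to a further pair of the class, the gap in the conductor-like model of toluene is usually found within 0.5 kcal/mol of the gap in the gas phase; a single barrier is another matter: its median move, 0.4 kcal/mol, is at least twice the gap's, 0.2 kcal/mol; what is counted is how the change of medium carries through a pair, not the error of the continuum model.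

The gap of this pair moves by 0.1 kcal/mol, which lies within the 0.5 kcal/mol of eight in ten; the methoxy member has the lower barrier in the gas phase and in the conductor-like model of toluene alike: the order holds.

How often such an estimate holds was counted on some computed cases of the class; for further cases it may hold less often.

B3LYP-D3(BJ)/def2-SVP puts the gas-phase barriers too low: on the same geometries ωB97M-V/def2-TZVP gives 18.1 kcal/mol for the methoxy member and 24.2 kcal/mol for the chloro member.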